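Ring where the bonds change, with the reaction in view: `COC/[C:4](C)=[S+:9]/[O-:6].COC(=O)[CH:3]=[CH2:2]>>COC[C@:4]1(C)[S:9][O:6][CH2:2][C@H:3]1C(=O)OC`. At the transition state the reacting atoms form a ring of five: C4, S9, O6, C2, C3. Three of those atoms come from one partner, in the chain C4, S9, O6, and two come from the other, the alkene carbons C3 and C2.

Note to self: read each partner atom by atom. In the sulfur partner `COC/[C:4](C)=[S+:9]/[O-:6]`, C4 carries a methyl group and a methoxymethyl group and is double-bonded to S9. S9 has the formal plus charge, and O6, bonded only to S9, has the formal minus charge. The other partner `COC(=O)[CH:3]=[CH2:2]` is methyl acrylate: C3 carries the ester group and one hydrogen, and C2 is the methylene end. The ester group stands outside the reacting atoms, and so does the methoxymethyl group.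

Now the pairing of the ends. The chain ends in C4 and O6, the alkene in C3 and C2. C4 pairs with C3, the carbon with the ester group, and O6 pairs with the methylene end C2. What comes out is `COC[C@:4]1(C)[S:9][O:6][CH2:2][C@H:3]1C(=O)OC`. The product ring as drawn has five members, running C4, S9, O6, C2, C3 and back to C4. S9 is bonded to C4 and O6 and has no formal charge. C4 is a stereocentre there, with its methyl group, its methoxymethyl group, S9 and C3; C3 is one too, with its hydrogen, the ester group, C2 and C4. The transition state is exo, with the ester carbonyl group s-trans to the reacting C3-C2 double bond.

No structure was relaxed in a solvent: each number there rests on single points at the gas-phase geometries and is set against the gas phase; energies are electronic, at B3LYP-D3(BJ)/def2-SVP, the barrier counted from the complex of the two partners; 0.5 kcal/mol or less counts as about the same. The calculation gives this step a barrier of 15.9 kcal/mol in the gas phase. For acetonitrile, the conductor-like model raises the barrier by 1.4 kcal/mol; SMD raises it by 1.0 kcal/mol. For toluene, the conductor-like model raises the barrier by 0.7 kcal/mol; SMD raises it by 0.5 kcal/mol: the second counts as about the same as in the gas phase. Acetonitrile leaves the barrier 0.7 kcal/mol above where toluene leaves it, both in the conductor-like model. The charges are IAO charges. The labelled atoms are C4, S9 and O6 of the sulfur partner as drawn and C3 and C2 of methyl acrylate: C4-C3 and O6-C2 form, C4-S9 and C3-C2 each drop to a single bond, and S9-O6 is drawn single on both sides. At the transition state the labelled atoms bear 0.50 e less charge, signs aside, than at the reactant end of the path. Of every 100 steps computed alike whose labelled atoms bear over 0.10 e less charge, signs aside, at the transition state, acetonitrile in the conductor-like model lowers the barrier in 31, leaves it about the same in 35 and raises it in 34: this step is one of the 34 with the higher barrier; in SMD acetonitrile raises this step's barrier. The def2-SVP basis is too small for the bonds of oxidised sulfur. With the geometries unchanged, a better level, ωB97M-V/def2-TZVP, gives this step a gas-phase barrier of 24.2 kcal/mol.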